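Take the structures as drawn, before any energy enters: `FC(F)(F)[C:3]#[N+:5][O-:1].C[C:7](C(F)(F)F)=[O:8]>>C[C@:7]1(C(F)(F)F)[O:1][N:5]=[C:3](C(F)(F)F)[O:8]1`. A trifluoromethyl group sits on C3, which is bonded to N5, and N5 carries O1. C7 bears a methyl group and a second trifluoromethyl group, and O8 is joined to C7 by a double bond. As drawn, from left to right, this step is a 1,3-dipolar cycloaddition of a nitrile oxide to a carbonyl group. Two bonds form, C3-O8 and O1-C7, while C3-N5 drops from a triple to a double bond and O8-C7 drops to a single bond. The drawn product holds a ring of five atoms.

What has to be known before anyone quotes a barrier for this step? There is one saddle point, but which kind of energy is meant, and from which zero is it counted? How far apart do the answers lie?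

The convention has to be fixed ahead of any number: the level is ωB97M-V/def2-TZVP//B3LYP-D3(BJ)/def2-SVP in the gas phase and the energies are given in electronic energy, unless something else is named; a barrier is counted from the separated molecules. For the bare climb, the calculation arrives at a barrier in electronic energy above the separated molecules at ωB97M-V/def2-TZVP//B3LYP-D3(BJ)/def2-SVP in the gas phase that comes to 12.5 kcal/mol. Is that the whole answer? Vibrations come next, and zero-point energy brings a barrier in electronic energy with zero-point energy above the separated molecules at ωB97M-V/def2-TZVP//B3LYP-D3(BJ)/def2-SVP in the gas phase that comes to 13.2 kcal/mol. The following kind in line is enthalpy, with a barrier in enthalpy above the separated molecules at ωB97M-V/def2-TZVP//B3LYP-D3(BJ)/def2-SVP in the gas phase that comes to 12.7 kcal/mol.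

The free energy of activation is the free-energy difference between the transition state and its starting point, the quantity that enters the rate of a step. For this step the calculation reaches a barrier in free energy (harmonic, 1 atm) above the separated molecules at ωB97M-V/def2-TZVP//B3LYP-D3(BJ)/def2-SVP in the gas phase that comes to 26.4 kcal/mol. How large is that shift at the level of the geometries? Going from electronic energy to free energy (harmonic, 1 atm) at B3LYP-D3(BJ)/def2-SVP in the gas phase raises the barrier, counted from the separated molecules, by 13.9 kcal/mol. Does the treatment of the low modes change the answer? The calculation has a barrier in free energy (low modes after Grimme, 1 atm) above the separated molecules at ωB97M-V/def2-TZVP//B3LYP-D3(BJ)/def2-SVP in the gas phase that comes to 27.0 kcal/mol. And the standard state? Two values answer that question: a barrier in free energy (harmonic, 1 M) above the separated molecules at ωB97M-V/def2-TZVP//B3LYP-D3(BJ)/def2-SVP in the gas phase that comes to 24.5 kcal/mol and a barrier in free energy (low modes after Grimme, 1 M) above the separated molecules at ωB97M-V/def2-TZVP//B3LYP-D3(BJ)/def2-SVP in the gas phase that comes to 25.1 kcal/mol.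

Where does the count begin? The two partners can also be taken as a complex, and from that zero the calculation has a barrier in electronic energy above the complex of the two partners at ωB97M-V/def2-TZVP//B3LYP-D3(BJ)/def2-SVP in the gas phase that comes to 17.6 kcal/mol. The free-energy counterpart is a barrier in free energy (harmonic, 1 atm) above the complex of the two partners at ωB97M-V/def2-TZVP//B3LYP-D3(BJ)/def2-SVP in the gas phase that comes to 19.5 kcal/mol. How far apart do the two zeros lie at the level of the geometries? Counted from the complex of the two partners the barrier in electronic energy at B3LYP-D3(BJ)/def2-SVP in the gas phase is 7.0 kcal/mol higher than counted from the separated molecules. Keep basis-set superposition in mind: with a double-zeta basis, partners that sit close use each other's basis functions, so the complex and the saddle point both come out a few kcal/mol too low relative to the separated molecules.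

Where does the step lead? The path ends with a reaction energy in electronic energy between the minima at the two ends of the path at ωB97M-V/def2-TZVP//B3LYP-D3(BJ)/def2-SVP in the gas phase that comes to -39.1 kcal/mol. The calculation also has a reaction energy in electronic energy between the minima at the two ends of the path at B3LYP-D3(BJ)/def2-SVP in the gas phase that comes to -29.4 kcal/mol.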